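What bonds change when this three-membered ring opens, and what does that cost in energy?

Begin with the groups on the reacting atoms, all of which stand in the drawing: `N#Cc1ccc([N:9]2[CH2:1][C:8]2(C#N)C#N)cc1>>N#Cc1ccc([N+:9](=[CH2:1])[C-:8](C#N)C#N)cc1`. The step drawn here, read from left to right, is a ring opening of an aziridine to an azomethine ylide.

Take the left side atom by atom. The reactant is an aziridine, a three-membered ring of one nitrogen and two carbons: N9, C1 and C8. N9 is the ring nitrogen, and outside the ring it carries a benzene ring. That benzene ring has a cyano group para to N9. C1 is the ring methylene carbon, and two hydrogen atoms sit on it. C8 is the other ring carbon; two cyano groups sit on it, and it bears no hydrogen. The two ring carbons therefore differ in what they carry: hydrogens on one, cyano groups on the other. N9 has three single bonds, and no atom of the reactant bears a formal charge.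

Now the changes. One bond breaks: C8-C1, the ring bond between the two carbons. N9-C1 rises to a double bond. The third ring bond, from the nitrogen to the carbon with the two cyano groups, stays a single bond. No hydrogen moves, and the benzene ring and the cyano groups keep their bonds as drawn.

The product has lost the three-membered ring and is open at C1 and C8. C1 is now a methylene end, double-bonded to N9, which bears a formal positive charge. C8 bears a formal negative charge, and the molecule as a whole stays neutral.

Gas phase, electronic energies, barriers from the reactant at its lowest located minimum; the geometries come from B3LYP-D3(BJ)/def2-SVP. At B3LYP-D3(BJ)/def2-SVP this step's barrier is 25.1 kcal/mol, at ωB97M-V/def2-TZVP 33.5 kcal/mol: a move by +8.4 kcal/mol. The class's own record, 57 steps computed alike: a median move of +8.1 kcal/mol, eight of ten from +7.3 kcal/mol to +8.3 kcal/mol: this step lies over the upper end of that span. What to allow for on a next step of this class computed alike: 0.8 kcal/mol around the barrier at B3LYP-D3(BJ)/def2-SVP with the class's median added, as in eight of ten or more of these steps. On this step itself 25.1 kcal/mol with the median added gives 33.2 kcal/mol, 0.3 kcal/mol from the 33.5 kcal/mol at ωB97M-V/def2-TZVP: within that allowance.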